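`[CH:5]1=[CH:2][CH2:1][S:3][CH:6]=[CH:7]1>>[CH:5](/[CH:2]=[CH2:1])=[CH:7]/[CH:6]=[S:3]`

`O=C[C:5]1=[CH:2][CH2:1][S:3][CH:6]=[CH:7]1>>O=C/[C:5]([CH:2]=[CH2:1])=[CH:7]/[CH:6]=[S:3]`

As drawn, from left to right, either reaction is a six-electron ring opening of a 2H-thiopyran, in which the bond from sulfur to the saturated ring carbon breaks, to an open-chain thiocarbonyl compound with a cis middle double bond.

The hydrogen member and the formyl member share one ring of five carbons and one sulfur, read round as S3, C1, C2, C5, C7, C6. In both, C1 is the saturated methylene carbon, and the two ring double bonds are C2-C5 and C7-C6. The same bond work happens in both: S3-C1 breaks, and no new link between atoms forms. C1-C2 rises to a double bond, C2-C5 drops to a single bond, C5-C7 rises to a double bond, C7-C6 drops to a single bond, and S3-C6 rises to a double bond. The one change between the members is the group on C5: a hydrogen in the hydrogen member, a formyl group in the formyl member. C5 is neither end of S3-C1 and stands next to neither end: it lies two bonds from C1 through C2, and three bonds from S3 through C7 and C6. Each product is an open chain with a methylene end at C1 and a thiocarbonyl group at C6, and the formyl member's product carries its formyl group on C5.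

No structure is optimised anew for either level: the geometries are those of B3LYP-D3(BJ)/def2-SVP; the numbers compared are electronic energies in the gas phase; two barriers that lie 1.0 kcal/mol or less apart count as too close to call; the zero of both barriers is the reactant at its lowest located minimum.

The barriers at M06-2X/def2-TZVP are 30.9 kcal/mol for the hydrogen member and 33.6 kcal/mol for the formyl member, a gap of 2.7 kcal/mol with the hydrogen member as the lower.

The hydrogen member's barrier stands at 31.9 kcal/mol and the formyl member's at 34.6 kcal/mol at ωB97M-V/def2-TZVP, a gap of 2.7 kcal/mol with the hydrogen member as the lower.

Going from M06-2X/def2-TZVP to ωB97M-V/def2-TZVP, the barrier of the hydrogen member moves by +1.0 kcal/mol, that of the formyl member by +1.0 kcal/mol; the gap, the formyl member's barrier less the hydrogen member's, stays at +2.7 kcal/mol: unchanged to the tenth.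

Over 263 counted pairs, made of 242 reactions of this class, barriers move by 1.2 kcal/mol in the median, gaps by 0.2 kcal/mol, each taken without its sign; in eight of ten pairs the gap moves by 0.4 kcal/mol at most; among the 154 pairs with a called gap at M06-2X/def2-TZVP the order is the same at ωB97M-V/def2-TZVP for 148, the other way round for none and too close to call for 6; this pair is one of those counted.

Should a further pair of this class come up, the gap at M06-2X/def2-TZVP carries over to ωB97M-V/def2-TZVP as it is, within 0.4 kcal/mol in eight cases of ten; a barrier by itself moves by 1.2 kcal/mol in the median, at least twice as far as a gap (0.2 kcal/mol); what is counted is what the change of level does to a pair's gap, not the error of either level.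

For this pair the gap's move is 0.0 kcal/mol: within the 0.4 kcal/mol that covers eight cases of ten; the order of the two holds, with the hydrogen member the lower at M06-2X/def2-TZVP as at ωB97M-V/def2-TZVP.

How often such an estimate holds was counted on some computed cases of the class; for further cases it may hold less often.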